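Let me read the drawing before anything else. The step is `N#CC[CH:8]=[CH2:1].Fc1cc(F)cc([C:7](=[O:6])[O:10][OH:9])c1>>N#CC[C@H:8]1[CH2:1][O:9]1.Fc1cc(F)cc([C:7]([OH:6])=[O:10])c1`. C1 is a terminal methylene end, double-bonded to C8. C8 carries a methylene group, and that methylene bears the cyano group. In the other reactant, `[O:6]=[C:7]([O:10][OH:9])c1cc(F)cc(F)c1`, O9 carries H9 and is bonded to O10. O10 is bonded to C7. C7 also carries the carbonyl oxygen O6 and a ring with two fluorine atoms. As drawn, from left to right, this step is an epoxidation of an alkene by a peracid (the Prilezhaev reaction).

Now the bonds. C1-O9 forms. C8-O9 forms. The new ring in `N#CC[C@H:8]1[CH2:1][O:9]1` has three atoms. H9-O6 forms. O9-H9 breaks, and O9-O10 breaks. I commit to that list.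

What would the structures lead one to expect? The forecaster reasoned that the two fluorine atoms would make O9 a better electrophile and weaken O9-O10. It reasoned that the cyano group would pull electron density out of the double bond and raise the barrier. The forecaster judged that the barrier would come from balancing those two effects. The forecaster reasoned that O9-O10 would give way ahead of the formation of C1-O9. The transition state should lie roughly midway between the two ends of the path. The forecaster reasoned that H9 would move to O6 only after the oxygen transfer, so the path would run in two stages.

Time to walk the path. Here the level is B3LYP-D3(BJ)/def2-SVP in the gas phase, energies are told in electronic energy and a barrier is measured from the complex of the two partners, save where something else is named. The bond orders are of Wiberg's kind, in the IAO basis and the charges are IAO charges. I keep my eye on O9 and the atoms around it. Once 27% of the stretch of the path in which the bonds change lies behind, the electronic energy at B3LYP-D3(BJ)/def2-SVP in the gas phase has come to 16.5 kcal/mol above the complex of the two partners; C1-O9 measures 2.23 Å (bond order 0.17), C8-O9 measures 2.18 Å (0.17), H9-O6 measures 1.63 Å (0.14), O9-H9 measures 1.01 Å (0.71), O9-O10 measures 1.68 Å (0.72).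

Where does the transition state lie? The transition state is reached at 44% of the stretch of the path in which the bonds change. The blind forecast that the transition state would be central does not hold: at the transition state the several forming and breaking bonds stand, on average, at 30% of their change in bond order; under 40% counts as early and over 60% as late, so it is early; the per cent of the stretch measures something else, the place on the way.

How high is the barrier there? The calculation gives a barrier that comes to 27.6 kcal/mol above the complex of the two partners, in electronic energy at ωB97M-V/def2-TZVP//B3LYP-D3(BJ)/def2-SVP in the gas phase. The path's own profile has a barrier that comes to 19.1 kcal/mol above the complex of the two partners, in electronic energy at B3LYP-D3(BJ)/def2-SVP in the gas phase. The blind forecast of 17.0 kcal/mol for the barrier in electronic energy above the complex of the two partners at B3LYP-D3(BJ)/def2-SVP in the gas phase came out 2.1 kcal/mol too low.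

Do the bonds change together or one after the other? Along the path O9-O10 changes before O9-H9. O9-O10 reaches half of its change at 46% of the stretch of the path in which the bonds change, and O9-H9 reaches half of its change at 79% of that stretch. For H9, along the path H9-O6 and O9-H9 change together. H9-O6 reaches half of its change at 78% of the stretch of the path in which the bonds change. I set C1-O9 beside these. C1-O9 reaches half of its change at 57% of that stretch, and C8-O9 reaches half of its change at 56% of that stretch. On O9-O10 and C1-O9, the blind forecast that O9-O10 would change before C1-O9 along the path has the numbers leaning for it: they put O9-O10 ahead, though not by enough on every measure for a firm call. The forecast that the path would run in two stages does not hold: along the path the bonds change in one stage.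

I go on to H9 and O6. Once 98% of the stretch of the path in which the bonds change lies behind, the electronic energy at B3LYP-D3(BJ)/def2-SVP in the gas phase has come to 27.6 kcal/mol below the complex of the two partners; C1-O9 measures 1.62 Å (bond order 0.86), C8-O9 measures 1.57 Å (0.86), H9-O6 measures 1.01 Å (0.70), O9-H9 measures 1.59 Å (0.16), O9-O10 measures 2.26 Å (0.03). The point at 98% of that stretch is not the path's end: its energy stands 30.0 kcal/mol above the minimum at the product end of the path. The step carries a reaction energy of -57.6 kcal/mol between the minima at the two ends of the path, in electronic energy at B3LYP-D3(BJ)/def2-SVP in the gas phase.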